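Let us put the reaction on the board: `CS/[CH:9]=[CH:7]/[CH:2]=[CH2:4].COCC[CH:1]=[O:6]>>COCC[C@@H:1]1[CH2:4][CH:2]=[CH:7][C@H:9](SC)[O:6]1`. The methylthio group sits on C9, a reacting atom of the diene, and C4 at the other end of the diene is a methylene end. On the aldehyde, C1 carries a hydrogen and a methylene, and the methoxymethyl group stands on that methylene. C4-C1 and C9-O6 are the two bonds that form, so a ring of six atoms closes. C2-C7 rises to a double bond, and C1-O6, C2-C4 and C7-C9 drop to single bonds.

Now we make the one change. The diene stays, and the aldehyde becomes `[O:6]=[CH:1]Cc1ccco1`, with the 2-furyl group on that same methylene. The change sits one atom beyond the neighbour of C1, and it stands on no atom that gains a bond.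

The forecaster reasoned that the methylene spacer should keep the influence of either group on the carbonyl small. The forecaster pictured the flat furan ring stacking against the diene for a small stabilisation. The methoxymethyl chain would add little attraction. The forecaster expected the 2-furyl member to have the lower barrier by a small margin.

The level is ωB97M-V/def2-TZVP//B3LYP-D3(BJ)/def2-SVP in the gas phase, the energies are given in electronic energy and a barrier is counted from the separated molecules, unless something else is named. The blind forecast that the 2-furyl member would have the lower barrier holds: the barrier in electronic energy above the separated molecules at ωB97M-V/def2-TZVP//B3LYP-D3(BJ)/def2-SVP in the gas phase for the methoxymethyl member, 22.4 kcal/mol, is higher than that for the 2-furyl member, 17.6 kcal/mol. As to the size of the gap, the blind forecast of 1.5 kcal/mol for the gap by which the 2-furyl member would lie below the other, both barriers taken in electronic energy above the separated molecules at ωB97M-V/def2-TZVP//B3LYP-D3(BJ)/def2-SVP in the gas phase, came out 3.3 kcal/mol too small. Read from the methoxymethyl member, the barrier in electronic energy above the separated molecules at ωB97M-V/def2-TZVP//B3LYP-D3(BJ)/def2-SVP in the gas phase of the methoxymethyl member lies 4.8 kcal/mol above that of the 2-furyl member.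

Now we look at each transition state and take the bonds one at a time. The changed group stands on the side of C1. The bond to ask about next is C4-C1, and then C9-O6. The optimised structures show lengths of 1.92 Å for C4-C1 and 2.23 Å for C9-O6 at the transition state of the methoxymethyl member, and lengths of 1.89 Å for C4-C1 and 2.30 Å for C9-O6 at the transition state of the 2-furyl member. By bond order is meant the Wiberg bond order in the IAO basis, at B3LYP-D3(BJ)/def2-SVP. The two members are about the same in the C4-C1 distance, the share of its change in bond order that C4-C1 has made and the share of its change in bond order that C9-O6 has made, all at the transition state. What differs is the oxygen end: C9-O6 at the transition state of the methoxymethyl member, 2.23 Å, is shorter than that bond at the transition state of the 2-furyl member, 2.30 Å.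

Within each member, we compare the two forming bonds. C4-C1 is further along than C9-O6 at the transition state of the methoxymethyl member, and C4-C1 is further along than C9-O6 at the transition state of the 2-furyl member. Along the path, the transition state is early in both members.

Now the other end of the step, the two ring products `COCC[C@@H]1CC=C[C@H](SC)O1` and `CS[C@H]1C=CC[C@@H](Cc2ccco2)O1`. The reaction energy in electronic energy between the separate, relaxed molecules of the two sides at ωB97M-V/def2-TZVP//B3LYP-D3(BJ)/def2-SVP in the gas phase for the methoxymethyl member, -25.8 kcal/mol, is higher than that for the 2-furyl member, -29.0 kcal/mol.

One more pair of barriers belongs on the board. The barrier in electronic energy above the separated molecules at B3LYP-D3(BJ)/def2-SVP in the gas phase for the 2-furyl member, 11.2 kcal/mol, is lower than that for the methoxymethyl member, 17.3 kcal/mol.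

Does the C9-O6 distance at the transition state go along with the barrier in this pair?

In this pair the lower barrier in electronic energy above the separated molecules at ωB97M-V/def2-TZVP//B3LYP-D3(BJ)/def2-SVP in the gas phase goes with the longer C9-O6 distance at the transition state.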